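Given `CC(C)[C:6](C)=[N+:9]=[CH-:4].[CH4:1]>>CC(C)[CH:6](C)/[N:9]=[CH:4]\[CH3:1]`, how high is the barrier of this step, and what margin belongs on a further step of its class? The steps of one class all share one pattern of changing bonds between the same elements; in this step a carbon-carbon bond forms, a carbon-hydrogen bond forms, a carbon-hydrogen bond breaks and a carbon-nitrogen double bond becomes a single bond; the members are steps that start from two molecules, taken from a public data set and computed anew. In the steps of one class the same bonds change and the same ones share an atom; the members have at most 10 non-hydrogen atoms.

The bonds to be made are C1-C4 and C6-H1, and the bond to be broken is C1-H1, while C6-N9 drops to a single bond. One molecule is a chain of three heavy atoms, C6, N9 and C4, joined by two double bonds. N9 stands in the middle and carries a formal positive charge. C4, at one end of the chain, carries one hydrogen and a formal negative charge, so the two formal charges sit on neighbouring atoms. C6, at the other end, carries a methyl group and an isopropyl group. The other molecule is methane: C1 holds four hydrogens, and H1 is one of them. The two ends of the chain take up the two fragments of methane: C4 takes the methyl group built on C1, and C6 takes H1. The product is an imine with no formal charge: C4 now bears a methyl group and one hydrogen, and C6 now bears the former H1 beside its methyl and isopropyl groups.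

Measured from the separated molecules, the two barriers share one level, B3LYP-D3(BJ)/def2-SVP in the gas phase, which also gave geometries and harmonic frequencies; in this class two molecules meet at the saddle point. Vibrations keep half a quantum each even at absolute zero: the zero-point energy; its change on the way to the saddle point goes into the barrier. -0.6 kcal/mol: that is the correction of this step, whose barrier is 42.4 kcal/mol in electronic energy and 41.8 kcal/mol with zero-point energy. 64 steps counted for the class: a median correction of -0.9 kcal/mol, four in five between -1.6 kcal/mol and -0.2 kcal/mol; this step's correction lies inside that range. With only the electronic barrier of a further step in hand: take off 0.9 kcal/mol, keep 0.7 kcal/mol as margin; at least four of five counted steps lay inside. For this step the median correction gives 41.5 kcal/mol, the computed barrier 41.8 kcal/mol: a gap of 0.3 kcal/mol, inside the margin.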